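What could the forecaster see, and what stayed hidden from it? It saw the drawn structures and the list of bonds that change, and it saw no number of the calculation. Partner A is `[C-:3]#[O+:4]`, which bears C3 and O4, and partner B is `[H]/N=[C:6](\[C:2]#N)ON`, which bears C2 and C6. In partner B, C6 carries a double bond to nitrogen, the oxygen of the aminooxy group, and C2, the carbon of the cyano group. Drawn out, the change is simple: C6-C3 forms and C3-C2 forms, while C6-C2 breaks, so C3 ends up between C6 and C2 with O4 still attached.

The forecaster reasoned that the cyano group would slide from C6 onto C3 across a bridged three-centred arrangement. It argued that a neutral molecule would have to give up a carbon-carbon single bond and much of the carbon monoxide triple bond before the new bonds were made. The forecaster concluded that the barrier should carry that cost. It pictured C2 roughly midway between C6 and C3, still closer to C6. It expected bond breaking and bond making to go on simultaneously and the reaction to be only moderately exothermic, so the transition state should be central.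

What has to be known before any of this can be tested? A convention comes first. What follows is electronic energy at M06-2X/def2-TZVP on geometries from B3LYP-D3(BJ)/def2-SVP in the gas phase wherever nothing else is named, with each barrier counted from the complex of the two partners. Is there a genuine saddle point to measure? The optimised structure has a single imaginary frequency of 567i cm-1, and the path has a single stage.

How high does it stand? One reference height is a 65.6 kcal/mol barrier in electronic energy above the separated molecules at B3LYP-D3(BJ)/def2-SVP in the gas phase. The height that matters for this step is a 71.6 kcal/mol barrier in electronic energy above the complex of the two partners at M06-2X/def2-TZVP//B3LYP-D3(BJ)/def2-SVP in the gas phase. The blind forecast of 38.0 kcal/mol for the barrier in electronic energy above the complex of the two partners at M06-2X/def2-TZVP//B3LYP-D3(BJ)/def2-SVP in the gas phase came out 33.6 kcal/mol too low. Between the two ends of the path the calculation places a 3.5 kcal/mol reaction energy in electronic energy between the minima at the two ends of the path at M06-2X/def2-TZVP//B3LYP-D3(BJ)/def2-SVP in the gas phase. At this level the step is slightly uphill, so the forecast of a moderately exothermic reaction does not hold.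

Which partner pays for the deformation? The electronic distortion energy of partner B at B3LYP-D3(BJ)/def2-SVP in the gas phase, 61.3 kcal/mol, is larger than that of partner A, 0.2 kcal/mol. Set against that stands an electronic interaction energy of 4.0 kcal/mol between the two distorted partners at the transition state at B3LYP-D3(BJ)/def2-SVP in the gas phase.

Now the geometry, one bond at a time. For the bond that breaks, two values are needed, and they are a C6-C2 distance of 1.46 Å at the reactant end of the path and a C6-C2 distance of 1.95 Å at the transition state. The forecast of 1.75 Å for C6-C2 came out 0.20 Å too short. The bond that forms to C2 has its end value in a C3-C2 distance of 1.47 Å at the product end of the path, and the saddle point has a C3-C2 distance of 2.34 Å at the transition state. The forecast of 2.00 Å for C3-C2 came out 0.34 Å too short. What of the remaining bond? It stands at a C6-C3 distance of 1.59 Å, with a C6-C3 distance of 1.52 Å at the product end of the path as its end value.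

Where on the path does all this lie? Lengths need a second measure beside them. Bond orders are Wiberg bond orders in the IAO basis and charges are IAO charges, at B3LYP-D3(BJ)/def2-SVP. Has charge moved between the partners? In the calculation, partner A has given up 0.24 e of charge at the transition state, and partner B has taken up 0.24 e of charge at the transition state. The atom C2 goes from a charge of 0.08 e on C2 at the reactant end of the path to a charge of -0.17 e on C2 at the transition state.

How far has each bond travelled? C6-C3 has covered 85% of the way to its product bond order, C6-C2 has covered 59% of the way to its product bond order, and C3-C2 has covered 16% of the way to its product bond order. As a mean over these, the three forming and breaking bonds have made 53% of their change in bond order on average. And which motion carries the imaginary mode? There, C6-C2 makes up 76% of the stretching of the three forming and breaking bonds in the imaginary mode. The saddle point also has a synchronicity of 0.65 at the transition state. The blind forecast that the transition state would be central holds: the saddle point is central.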